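`C[C@@:4]1(c2ccncc2)[CH2:5][C:7](=O)[O:9]1`

What happens when this four-membered ring with an ester inside it comes apart, and how high is the barrier?

Let us start with what sits on the ring. C4 carries no hydrogen: it holds a methyl group, a pyridine ring attached through the carbon para to the nitrogen, the ring oxygen O9 and the methylene carbon C5. C5 bears two hydrogens and links C4 to C7. C7 is the carbonyl carbon of the ester group: it holds its own oxygen by a double bond and joins O9 by a single bond. O9 in turn closes the ring back to C4. Counting round, the ring has four atoms, three carbons and one oxygen.

Written out, the reaction is `C[C@@:4]1(c2ccncc2)[CH2:5][C:7](=O)[O:9]1>>C[C:4](c1ccncc1)=[O:9].O=[C:7]=[CH2:5]`. Two molecules stand on the right. One is `C[C:4](=[O:9])c1ccncc1`, a methyl ketone in which C4 keeps its methyl group and its pyridine ring and now carries O9 as the carbonyl oxygen. The other is `[CH2:5]=[C:7]=O`, ketene, built from C5, C7 and the oxygen that C7 held all along.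

Reading across the arrow, the ring is cut at two opposite sides. C5-C4 breaks, and O9-C7 breaks. C5-C7 rises to a double bond, and C4-O9 rises to a double bond. No new bond joins atoms that were apart, and neither side carries a formal charge.

How high is the climb from the ring to this pair of molecules?

Each number in a solvent rests on single points at the gas-phase geometries, in electronic energy at B3LYP-D3(BJ)/def2-SVP, and is set against the gas phase; the barrier is counted from the minimum at the reactant end of the path; up to 0.5 kcal/mol counts as about the same.

For this ring opening the calculation finds a barrier of 48.6 kcal/mol in the gas phase.

The methyl group and the pyridine ring stay on C4 throughout this step.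

In acetonitrile the conductor-like model raises the barrier by 0.5 kcal/mol and SMD raises it by 0.8 kcal/mol: the first counts as about the same as in the gas phase.

In toluene the conductor-like model raises the barrier by 0.3 kcal/mol and SMD raises it by 0.7 kcal/mol: the first counts as about the same as in the gas phase.

Acetonitrile and toluene leave the barrier about where the other does, 0.2 kcal/mol apart, both in the conductor-like model.

By charge is meant the IAO charge.

The labelled atoms are the ring atoms C4, C5, C7 and O9 as drawn: C5-C4 and O9-C7 break, while C5-C7 and C4-O9 each rise to a double bond.

At the transition state the labelled atoms bear 0.19 e more charge, signs aside, than at the reactant end of the path.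

In every 100 steps computed alike whose labelled atoms bear over 0.10 e more charge, signs aside, at the transition state, acetonitrile in the conductor-like model lowers the barrier in 62, raises it in 17 and leaves it about the same in 21: this step belongs to the 21 with about the same barrier; in SMD acetonitrile raises this step's barrier.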